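The forecaster could see the structures and the bonds that change, and it could see no number of the calculation. What has to be known about this step? The height of its barrier, the lengths of the two changing bonds at the transition state, and where that transition state stands along the path. Everything starts from the drawing: `CC(C)(C)O[C:4](=[CH2:8])[CH2:7][S@:3](C)=[O:6]>>CC(C)(C)O[C:4]([CH2:8][O:6][S:3]C)=[CH2:7]`. On the left S3 carries a methyl group and the oxygen O6, and it is bonded to C7. C7 is bonded to C4, which bears the tert-butoxy group and is double-bonded to the methylene end C8. On the right O6 links S3 to C8. The new bond C8-O6 forms and C7-S3 breaks. C4-C7 rises to a double bond, C8-C4 drops to a single bond, and S3-O6 drops to a single bond. The reacting atoms S3, O6, C8, C4 and C7 form a ring of five atoms at the transition state.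

The step drawn here, read from left to right, is a [2,3]-sigmatropic rearrangement of an allylic sulfoxide or selenoxide (the Mislow-Evans type).

The forecaster judged the sulfoxide to be the stronger resting state. It reasoned that the sulfur-oxygen double bond was worth more than what the product would gain at the cost of the carbon-sulfur bond. The forecaster concluded that the step should be uphill. The tert-butoxy group on C4 should enrich the alkene at C8 with electron density, and the forecaster mistakenly expected it to help carry positive character at C4 as C7-S3 loosened, though any such charge would fall on C7 and C8, the ends of the allyl unit. On the forecaster's reasoning, the group should shave something off the barrier of an unsubstituted allyl sulfoxide. The forecaster inferred a figure for the barrier from that group and from the flexible acyclic chain. The forecaster reasoned that an uphill step should have its transition state past the midpoint. The forecaster pictured C7-S3 already well stretched there and C8-O6 substantially formed but still long. The forecaster concluded that the transition state would be late.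

How high is the climb? An energy means nothing until its terms are fixed. The level is ωB97M-V/def2-TZVP//B3LYP-D3(BJ)/def2-SVP in the gas phase, the energies are given in enthalpy and a barrier is counted from the reactant at its lowest located minimum, unless something else is named. Level after level on the same structures (the saddle point and the minima on both sides, from B3LYP-D3(BJ)/def2-SVP), the barrier in enthalpy above the reactant at its lowest located minimum in the gas phase reads 16.0 kcal/mol at B3LYP-D3(BJ)/def2-SVP, 17.7 kcal/mol at B3LYP-D3(BJ)/6-31G(d), 29.6 kcal/mol at M06-2X/def2-TZVP, 31.0 kcal/mol at ωB97X-D/def2-TZVP and 30.9 kcal/mol at ωB97M-V/def2-TZVP. The blind forecast of 23.0 kcal/mol for the barrier in enthalpy above the reactant at its lowest located minimum at ωB97M-V/def2-TZVP//B3LYP-D3(BJ)/def2-SVP in the gas phase was 7.9 kcal/mol too low.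

What does the step cost from end to end? The calculation arrives at a 2.7 kcal/mol reaction energy at ωB97M-V/def2-TZVP//B3LYP-D3(BJ)/def2-SVP in the gas phase, in enthalpy, between the reactant and the product, each at its lowest located minimum.

Now the shape of the path, which a barrier alone leaves open. The path has a single stage, and the saddle point on it has a single imaginary frequency of 278i cm-1. Which bond carries that motion? Of the stretching of the two forming and breaking bonds in the imaginary mode, C8-O6 makes up 70%.

What do the distances say? Take the breaking bond: the path opens with C7-S3 measuring 1.88 Å at the reactant end of the path and arrives at C7-S3 measuring 2.53 Å at the transition state. The forecast of 2.35 Å for C7-S3 was 0.18 Å too short.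

The forming bond closes the path with C8-O6 measuring 1.44 Å at the product end of the path, and the saddle point has C8-O6 measuring 2.13 Å at the transition state. The forecast of 2.05 Å for C8-O6 was 0.08 Å too short, which counts as a hit.

A distance is still a poor yardstick for electrons, and the sceptic wants a second one. The charges are IAO charges and the bond orders are of Wiberg's kind, in the IAO basis, at B3LYP-D3(BJ)/def2-SVP. The saddle point has a C8-O6 bond order of 0.34 at the transition state and a C7-S3 bond order of 0.33. Around these two stand a C4-C7 bond order of 1.42, a C8-C4 bond order of 1.43 and an S3-O6 bond order of 1.16.

Does charge shift within the sulfinyl group? The sulfur opens the path with a charge of 1.03 e on S3 at the reactant end of the path and reaches a charge of 0.66 e on S3 at the transition state. The oxygen opens with a charge of -0.87 e on O6 at the reactant end of the path and comes to a charge of -0.70 e on O6 at the transition state.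

How far has each changing bond come, then? C8-O6 stands at 35% of its change in bond order, and C7-S3 stands at 60% of its change in bond order. Which of the two moves ahead? Along the path C7-S3 changes before C8-O6, and at the transition state, C8-O6 is less advanced than C7-S3. The saddle point has a synchronicity of 0.74 at the transition state. On average the two forming and breaking bonds stand at 48% of their change in bond order at the transition state. The blind forecast that the transition state would be late does not hold: this is a central transition state.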